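In `C=[C:3]1[O:4][C:1](=O)[C@:5]1(C)CC#N`, a methylene group stands on C3 through an exocyclic double bond, while C5 bears a methyl group and a cyanomethyl group, whose cyano group is separated from C5 by one methylene carbon. The molecule is a lactone with a ring of four atoms, one of them an oxygen. C3 is singly bonded to O4 and to C5, and the carbonyl carbon C1 links O4 to C5. C5 is a stereocentre bonded to four carbon atoms. The reaction cuts the ring across two opposite sides: the C5-C3 bond breaks and the C1-O4 bond breaks, and two molecules result. O4-C3 rises to a double bond in the ketene `C=[C:3]=[O:4]`, where C3 now bears double bonds to the methylene carbon and to O4. C5-C1 rises to a double bond in the second ketene, `C[C:5](=[C:1]=O)CC#N`, where C1 now bears double bonds to C5 and to its carbonyl oxygen, and C5 is no longer a stereocentre. Of this reaction's class 54 reactions are computed by us and summarised on a card (the numbers of one class's reactions, counted together); each is, as drawn, a [2+2] cycloreversion of a 4-alkylidene beta-lactone to two ketenes; they all start from a beta-lactone with no group at position 3 and an exocyclic double bond at position 4 whose outer carbon bears either one group or methyl and a second group, a 4-isopropylidene beta-lactone with one group at position 3, or a 4-methylene beta-lactone with methyl and a second group at position 3. All energies here are electronic, at ωB97M-V/def2-TZVP//B3LYP-D3(BJ)/def2-SVP in the gas phase, and a barrier is measured from the minimum at the reactant end of the path. The barriers on the card centre on a median of 49.7 kcal/mol and, for eight of ten, stay between 45.1 kcal/mol and 54.1 kcal/mol. As an estimate for a member left out, the median of the others has a mean absolute error of 2.6 kcal/mol; for 52% of the members it lies within two kcal/mol. The card's estimate for this reaction, made without it, comes to 49.7 kcal/mol. This reaction's calculated barrier is 48.2 kcal/mol. This reaction's barrier falls inside the span of eight of ten of the card's barriers. The estimate is 1.5 kcal/mol too high; this miss is smaller than the card's mean error, 2.6 kcal/mol. At the saddle point, C5-C3 measures 1.61 Å to 1.77 Å in eight of ten of the card's reactions, 1.65 Å by the card's estimate and 1.69 Å in the calculation; C1-O4 measures 2.32 Å to 2.46 Å in eight of ten of the card's reactions, 2.41 Å by the card's estimate and 2.42 Å in the calculation.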